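`C/[C:9](C(=O)C(F)(F)F)=[S+:1]\[O-:5].CC(=O)[C:2]#[CH:8]`

The ring to watch has five atoms, C9, S1, O5, C8 and C2, and they sit in this reaction: `C/[C:9](C(=O)C(F)(F)F)=[S+:1]\[O-:5].CC(=O)[C:2]#[CH:8]>>CC(=O)[C:2]1=[CH:8][O:5][S:1][C@:9]1(C)C(=O)C(F)(F)F`

The step drawn here, read from left to right, is a 1,3-dipolar cycloaddition of a sulfine (a thiocarbonyl oxide) to an alkyne. This sulfine has two forms, and this step starts from the one with the larger group on carbon across from the oxygen; its barrier and reaction energy count from that form alone.

Reading the left side, C9 is the carbon of the sulfine: it carries a methyl group and a trifluoroacetyl group and is double-bonded to S1. S1 carries the formal plus charge and is bonded to O5, which carries the formal minus charge. The sulfine is therefore a chain of three atoms, C9, S1 and O5, with its two ends at C9 and O5. The other partner holds the triple bond C2-C8. C2 carries an acetyl group and C8 carries one hydrogen. The labels pair the ends: C9 meets C2, and O5 meets C8. Two bonds form, C9-C2 and O5-C8, and the ring closes in the sequence C9, S1, O5, C8, C2.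

Reading the right side, C9-S1 drops to a single bond, and C2-C8 is drawn double where it was drawn triple. S1-O5 is drawn single on both sides. C2 keeps its acetyl group and C8 keeps its hydrogen. C9 now holds four different neighbours: the methyl group, the trifluoroacetyl group, S1 and C2. The formal charges are gone from the drawing.

Conventions for everything below, so I have them in one place. Unless the sentence names something else, read every energy as electronic energy at B3LYP-D3(BJ)/def2-SVP in the gas phase and every barrier as measured from the complex of the two partners. By bond order is meant the Wiberg bond order in the IAO basis, by charge the IAO charge.

Now along the path. What do C9-C2 and O5-C8 measure near the start of the stretch in which the bonds change? 2% of the way along the stretch of the path in which the bonds change, the electronic energy at B3LYP-D3(BJ)/def2-SVP in the gas phase lies 9.7 kcal/mol above the complex of the two partners; C9-C2 measures 2.75 Å (bond order 0.04), O5-C8 measures 2.36 Å (0.08).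

Where does the transition state lie? The transition state comes at 30% of the stretch of the path in which the bonds change.

How high is that saddle point? The calculation finds a barrier that comes to 20.3 kcal/mol in electronic energy above the complex of the two partners at B3LYP-D3(BJ)/def2-SVP in the gas phase. Beside it stands a barrier that comes to 28.6 kcal/mol in electronic energy above the complex of the two partners at ωB97M-V/def2-TZVP//B3LYP-D3(BJ)/def2-SVP in the gas phase.

Is this transition state early or late? At the transition state the two forming bonds stand, on average, at 32% of their change in bond order; under 40% counts as early and over 60% as late, so it is early; the per cent of the stretch measures something else, the place on the way. The path runs in one stage.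

What do C9-C2 and O5-C8 measure once the path has passed the saddle point? 50% of the way along the stretch of the path in which the bonds change, the electronic energy at B3LYP-D3(BJ)/def2-SVP in the gas phase lies 5.8 kcal/mol above the complex of the two partners; C9-C2 measures 2.18 Å (bond order 0.55), O5-C8 measures 1.54 Å (0.88).

At 50% of that stretch the path is not yet at its end: the energy there lies 63.0 kcal/mol above the minimum at the product end of the path. For the step as a whole, the calculation gives a reaction energy of -57.2 kcal/mol in electronic energy between the minima at the two ends of the path at B3LYP-D3(BJ)/def2-SVP in the gas phase. The def2-SVP basis is too small for the bonds of oxidised sulfur. This step's reaction energy is better taken from ωB97M-V/def2-TZVP, which on the same geometries gives -49.4 kcal/mol.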